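`C/[C:5]([CH-:1][N+:9]#[C:8]c1ccccc1)=[N:7]\C1CC1`

One group separates the two reactions: the substituent on C8 is phenyl in one member and 1,3-dioxolan-2-yl in the other, and nothing else differs. The phenyl member is drawn as `C/[C:5]([CH-:1][N+:9]#[C:8]c1ccccc1)=[N:7]\C1CC1>>C[c:5]1[cH:1][n:9][c:8](-c2ccccc2)[n:7]1C1CC1`, and the 1,3-dioxolan-2-yl member starts from `C/[C:5]([CH-:1][N+:9]#[C:8]C1OCCO1)=[N:7]\C1CC1`. The reacting atoms form an open chain. C5 carries a methyl group, is double-bonded to N7 and single-bonded to C1; C1 bears the formal negative charge, N9 the formal positive charge, and N9 is triple-bonded to C8. N7 carries a three-membered carbon ring throughout. The one bond drawn as forming is C8-N7, which closes the chain on itself. The product holds a five-membered ring of three carbons and two nitrogens. In that ring, written with localised double bonds, C1-C5 rises to a double bond, C5-N7 drops to a single bond and C8-N9 drops to a double bond. The varied group stands on C8, an atom that gains a bond, and it stays outside the new ring.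

What does the exchange of phenyl for 1,3-dioxolan-2-yl do to the barrier of this closure? How far along is the new bond at the transition state in each member, and where does each step end? Here the level is ωB97M-V/def2-TZVP//B3LYP-D3(BJ)/def2-SVP in the gas phase, energies are told in electronic energy and a barrier is measured from the reactant at its lowest located minimum, save where something else is named. For the ring closure itself, going from the 1,3-dioxolan-2-yl member to the phenyl member lowers the barrier in electronic energy above the reactant at its lowest located minimum at ωB97M-V/def2-TZVP//B3LYP-D3(BJ)/def2-SVP in the gas phase by 3.1 kcal/mol, from 4.7 kcal/mol to 1.6 kcal/mol.

Attention now turns to the transition state of each member. The bond orders are of Wiberg's kind, in the IAO basis, at B3LYP-D3(BJ)/def2-SVP. Along the path, the transition state is early in both members. The group sits on C8, and the next bond to ask about is C8-N7. How long is it at the transition state in each member, and what share of its change in bond order has it made? On both counts, the two members are about the same in the C8-N7 distance and the share of its change in bond order that C8-N7 has made, all at the transition state.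

The step ends in the ring product in both members. What energy separates it from the open chain? Here, the reaction energy in electronic energy between the reactant and the product, each at its lowest located minimum at ωB97M-V/def2-TZVP//B3LYP-D3(BJ)/def2-SVP in the gas phase for the 1,3-dioxolan-2-yl member, -65.3 kcal/mol, and that for the phenyl member, -64.7 kcal/mol, are about the same. A second look at the barriers, from the method that produced the geometries, has it that the barrier in electronic energy above the reactant at its lowest located minimum at B3LYP-D3(BJ)/def2-SVP in the gas phase for the phenyl member, 1.9 kcal/mol, is lower than that for the 1,3-dioxolan-2-yl member, 4.4 kcal/mol.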